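At the reactant end of the path stand two molecules. One is `[CH2:1]=[S+:3][O-:8]`: C1 is a methylene end, doubly bonded to S3. S3 carries a formal positive charge and is also bonded to O8, which carries a formal negative charge. The other is the alkyne `C[C:7]#[CH:9]`, with a triple bond between C7 and C9; C7 bears the methyl group and C9 bears a hydrogen. The product `C[C:7]1=[CH:9][CH2:1][S:3][O:8]1` is a five-membered ring, and its atoms run C7, C9, C1, S3, O8 and back to C7. It has no formal charges. The methyl group stands on C7 there, and C7 and C9 are joined by a double bond.

Reading across the arrow, two bonds form: C1-C9 joins the methylene end to the alkyne, and O8-C7 joins the oxygen to the carbon that bears the methyl group. C1-S3 drops to a single bond, and C9-C7 drops to a double bond. The drawing leaves three matters open. Where on the path does the transition state lie? How high is the barrier? And do the two new bonds change together or one after the other?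

To follow the bonds and the energies, two conventions are needed. By bond order is meant the Wiberg bond order in the IAO basis. Energies are given in electronic energy at B3LYP-D3(BJ)/def2-SVP in the gas phase, unless something else is named, and a barrier is counted from the complex of the two partners.

Start with the two contacts that become the new bonds, C1-C9 and O8-C7, at the reactant side of the path. 2% into the stretch of the path in which the bonds change, the electronic energy at B3LYP-D3(BJ)/def2-SVP in the gas phase stands at 9.2 kcal/mol above the complex of the two partners; C1-C9 is 2.58 Å long (bond order 0.07), O8-C7 is 2.62 Å long (0.05).

Now the top of the climb. Where along the path is the highest point reached? The transition state lies at 31% of the stretch of the path in which the bonds change, and judged by how far the bond changes have come, the transition state is early.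

How high is that point? The reacting pair has to pass a barrier in electronic energy above the complex of the two partners at B3LYP-D3(BJ)/def2-SVP in the gas phase that comes to 18.0 kcal/mol. Beside it stands a barrier in electronic energy above the complex of the two partners at ωB97M-V/def2-TZVP//B3LYP-D3(BJ)/def2-SVP in the gas phase that comes to 25.1 kcal/mol.

What do the two new bonds look like at that saddle point? At the transition state, O8-C7 is less advanced than C1-C9.

Next, look at the forming ring on the product side of the saddle point. How long are C1-C9 and O8-C7 there, and what bond orders do they carry? 73% into the stretch of the path in which the bonds change, the electronic energy at B3LYP-D3(BJ)/def2-SVP in the gas phase stands at 16.0 kcal/mol below the complex of the two partners; C1-C9 is 1.58 Å long (bond order 0.96), O8-C7 is 1.90 Å long (0.71).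

The remaining question concerns the whole path: do C1-C9 and O8-C7 change together or one after the other? C1-C9 is half changed at 38% of the stretch of the path in which the bonds change, and O8-C7 is half changed at 58% of that stretch. Along the path O8-C7 lags behind C1-C9.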